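The forecaster thought of one bond on seeing `N#CC[C:2]1=[CH:1][CH2:8][C:3]1=O>>N#CC[C:2]([CH:1]=[CH2:8])=[C:3]=O`. That bond is C3-C8. I fix the atoms now. The ring is C1, C2, C3 and C8. C3 carries the oxygen. C8 is the methylene carbon. C1 carries one hydrogen, and C2 carries the cyanomethyl group.

As drawn, from left to right, this step is an electrocyclic ring opening of a cyclobutenone to a vinylketene.

I follow the drawing from left to right. C3-C8 breaks. C3-C2 rises to a double bond, so C3 becomes the central carbon of the ketene. C2-C1 drops to a single bond. C1-C8 rises to a double bond, so C8 becomes the end of a vinyl group. That is the whole change as drawn.

Next I retell the forecast. The forecaster reasoned that this ring should open readily for its kind. It argued that the carbonyl oxygen should take part in the delocalised transition state. It also reasoned that the carbonyl carbon should need little reorganisation. The forecaster judged that the cyanomethyl group should have a small influence on the barrier. Opening the ring should release energy, and the ketene should give that energy back. The forecaster concluded that the two sides should lie close in energy. From that balance it inferred a central transition state. The forecaster pictured the breaking bond as stretched at that point, with the remaining pi system already partly delocalised. It committed itself to a figure for the barrier and a figure for C3-C8.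

Now I turn to the calculation, and I need an energy. Energies are given in electronic energy at ωB97M-V/def2-TZVP//B3LYP-D3(BJ)/def2-SVP in the gas phase, unless something else is named, and a barrier is counted from the reactant at its lowest located minimum.

How high is the climb? The calculation finds a barrier in electronic energy above the reactant at its lowest located minimum at ωB97M-V/def2-TZVP//B3LYP-D3(BJ)/def2-SVP in the gas phase that comes to 30.8 kcal/mol.

The blind forecast of 29.0 kcal/mol for the barrier in electronic energy above the reactant at its lowest located minimum at ωB97M-V/def2-TZVP//B3LYP-D3(BJ)/def2-SVP in the gas phase was 1.8 kcal/mol too low, which counts as a hit.

I set the two ends of the step side by side. Between them stands a reaction energy of 1.6 kcal/mol in electronic energy between the separate, relaxed molecules of the two sides at ωB97M-V/def2-TZVP//B3LYP-D3(BJ)/def2-SVP in the gas phase.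

Now the breaking bond. The optimised structures show a C3-C8 distance of 1.56 Å at the reactant end of the path and a C3-C8 distance of 2.12 Å at the transition state.

The forecast of 2.10 Å for C3-C8 was 0.02 Å too short, which counts as a hit.

Next I want the electrons, so I settle the terms. Charges are IAO charges and bond orders are Wiberg bond orders in the IAO basis, at B3LYP-D3(BJ)/def2-SVP.

I start at the carbonyl carbon. The path has C3 with a charge of 0.38 e at the reactant end of the path and C3 with a charge of 0.39 e at the transition state. Its partner across the breaking bond shows C8 with a charge of -0.30 e at the reactant end of the path and C8 with a charge of -0.36 e at the transition state.

What does the path look like as a whole? The path runs in one stage.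

How far has each bond come at the saddle point? The calculation shows a C3-C8 bond order of 0.44 at the transition state. In terms of progress, C3-C8 stands at 56% of its change in bond order. The other three bonds show a C3-C2 bond order of 1.31, a C1-C8 bond order of 1.37 and a C2-C1 bond order of 1.40.

On the position of the saddle point along the path, the blind forecast that the transition state would be central holds: the transition state is central.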